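Bonds to make and break come first: in `CO[C:6]([O:9][CH2:7][C:1](Oc1ccccc1)=[CH2:8])=[S:4]>>CO[C:6](=[O:9])[S:4][CH2:8][C:1](Oc1ccccc1)=[CH2:7]`, S4-C8 has to be made and O9-C7 has to be broken. As drawn, from left to right, this step is a [3,3] rearrangement of an O-allylic thiono compound to the S-allylic thiolo compound, drawn as one step.

On the left stands a thionocarbonate. Its central carbon, C6, carries a double bond to S4, a methoxy group and O9, and O9 links it through a single bond to a three-carbon chain. That chain begins at the methylene carbon C7, continues to C1 and ends at the terminal methylene carbon C8, with the double bond drawn between C1 and C8. C1 holds a phenoxy group and no hydrogen, and C7 and C8 each hold two hydrogens. S4 on this side is bound to C6 alone, and C8 has no heteroatom on it.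

On the right stands an isomer of that molecule, a thiolocarbonate. C6-O9 rises to a double bond there, and O9 is bound to C6 alone as a carbonyl oxygen. S4-C6 drops to a single bond, and S4 is a bridging sulfur between C6 and C8. In the chain, C7-C1 rises to a double bond and C1-C8 drops to a single bond. C7 is the terminal methylene carbon on this side, and C8 is the methylene carbon on sulfur.

Both levels are run on one set of geometries, from B3LYP-D3(BJ)/def2-SVP; a reaction energy is the difference between the reactant and the product, each at its lowest located minimum; electronic energies in the gas phase are used throughout. The reaction energy of this step is -16.2 kcal/mol at M06-2X/def2-TZVP, -17.5 kcal/mol at ωB97M-V/def2-TZVP; the shift is -1.3 kcal/mol. Over 344 counted steps of this class, the shift has its median at -1.4 kcal/mol; -1.8 kcal/mol to -1.1 kcal/mol holds eight of ten; among those counted, this step lies inside that span. With a further step of this class in hand, its reaction energy at M06-2X/def2-TZVP less 1.4 kcal/mol stands for the one at ωB97M-V/def2-TZVP, give or take 0.4 kcal/mol, that span's farthest reach from its median; the margin tells how well the one level can stand in for the other in this class, not how accurate either is. Worked on this step, -16.2 kcal/mol less 1.4 kcal/mol makes -17.6 kcal/mol; at ωB97M-V/def2-TZVP the calculation gives -17.5 kcal/mol; 0.1 kcal/mol apart, inside the margin.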